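`CO[c:4]1[cH:9][cH:3]oc(=O)[cH:7]1.CO[C:2]#[C:8]C>>CO[C:4]1=[CH:9][C@H:3]2OC(=O)[C@@H:7]1[C:2](OC)=[C:8]2C`

`CO[c:4]1[cH:9][cH:3]oc(=O)[cH:7]1.CS[C:2]#[C:8]C>>CO[C:4]1=[CH:9][C@H:3]2OC(=O)[C@@H:7]1[C:2](SC)=[C:8]2C`

The two reactions shown share their class: either one, taken from left to right as drawn, is a Diels-Alder reaction of a 2-pyrone with an alkyne.

The single change between the two structures is the group on C2 of the alkyne: the methoxy member carries a methoxy group there, the methylthio member a methylthio group. On the left-hand side of each reaction stand two separate molecules. One is the pyrone, with a methoxy group of its own on C4; its C3 is the ring carbon next to the ring oxygen, and its C7 is the ring carbon next to the carbonyl carbon. The other is the alkyne, whose C2 and C8 are joined by a triple bond and whose C8 bears a methyl group. On the right-hand side stands one bicyclic molecule: a six-membered carbon ring spanned by a two-atom bridge, the ring oxygen and the carbonyl carbon of the pyrone. The right-hand side has two bonds that the left-hand side has not, C7-C2 and C3-C8, and no connection between atoms is gone. C2-C8, triple on the left-hand side, is double on the right-hand side. C4-C9 rises to a double bond, C7-C4 drops to a single bond, and C9-C3 drops to a single bond. The changed group sits directly on an atom whose bonds change, on both sides: at one end of the triple bond on the left-hand side, and on the right-hand side on C2, which is bonded to C7 and C8.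

Which member has the lower, that is the more negative, reaction energy is said only for differences above 1.0 kcal/mol; neither the kind of energy nor the level changes: each number is an electronic reaction energy at B3LYP-D3(BJ)/def2-SVP; the four numbers rest on the structures optimised in the gas phase; a reaction energy is, for both members, the difference between the separate, relaxed molecules of the two sides, left-hand side subtracted from right-hand side.

The reaction energies in the gas phase are -40.2 kcal/mol (the methoxy member) and -35.1 kcal/mol (the methylthio member); the two differ by 5.1 kcal/mol, with the methoxy member the lower.

For the reaction energy in a conductor-like polarizable continuum model of toluene the calculation returns -39.1 kcal/mol for the methoxy member and -34.0 kcal/mol for the methylthio member, so that the methoxy member lies 5.1 kcal/mol lower.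

Subtracting the methoxy member's reaction energy from the methylthio member's gives the energy of a formal exchange: the methylthio member's reaction forwards, the methoxy member's backwards.

The shifts from the gas phase to the conductor-like model of toluene are +1.1 kcal/mol (the methoxy member) and +1.1 kcal/mol (the methylthio member); the difference is +5.1 kcal/mol both times: unchanged to the tenth.

For this class the count runs over 533 pairs, which draw on 315 reactions: a pair's difference changes by a median of 0.3 kcal/mol, against 1.1 kcal/mol for a reaction energy alone, both as sizes; in eight pairs out of ten the change is 0.5 kcal/mol or less; for the 414 pairs that can be ranked in the gas phase, the ranking in the conductor-like model of toluene is the same in 395, reversed in none and too close to call in 19; this pair was itself counted.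

For a pair of the class that was not counted, estimate the difference in the conductor-like model of toluene by the one in the gas phase; eight times out of ten the two lie within 0.5 kcal/mol; the ranking is kept in 395 of 414 ranked pairs; the 0.3 kcal/mol of a difference compares with 1.1 kcal/mol for a reaction energy on its own: at least double; what is measured is the change of medium, not the error of the continuum model.

The rule holds exactly here: the difference is the same to the tenth at both settings; the ranking is the same both times: the methoxy member lies lower in the gas phase and in the conductor-like model of toluene.

How often such an estimate holds was counted on some computed cases of the class; for further cases it may hold less often.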